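Here is a step, `COC(=O)[C:1]#[N+:6][N-:4]C.Cl[C:8]#[CH:3]>>COC(=O)[c:1]1[n:6][n:4](C)[c:8](Cl)[cH:3]1`: which bonds have to be made and broken, and how far does its barrier depend on the kind of calculation?

As drawn, from left to right, this step is a 1,3-dipolar cycloaddition of a nitrile imine to an alkyne.

Two bonds have to be made, C1-C3 and N4-C8, and no two atoms joined on the left are parted on the right. C1-N6 and C3-C8 are each drawn triple on the left and stand as ring bonds on the right. Take the two molecules in turn. The nitrile imine `C[N-:4][N+:6]#[C:1]C(=O)OC` has its reacting atoms in a chain. C1 carries the methyl ester group and is triple-bonded to N6, which has the positive formal charge; N4, next to N6, has the negative formal charge and carries a methyl group. The alkyne `[CH:3]#[C:8]Cl` has two different ends: C8 bears the chlorine and C3 bears the hydrogen. New in the product `COC(=O)[c:1]1[cH:3][c:8](Cl)[n:4](C)[n:6]1` is a five-membered ring free of formal charges, in which C1 bears the ester group and is bonded to C3, and N4 bears its methyl group and is bonded to C8, the chlorine carbon.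

Counted from the separated molecules: electronic energies, gas phase, geometries from B3LYP-D3(BJ)/def2-SVP throughout. The barrier of this step: 10.5 kcal/mol at M06-2X/def2-TZVP; 8.8 kcal/mol at ωB97M-V/def2-TZVP; the move, -1.7 kcal/mol. The 112 steps of its class computed alike show -1.5 kcal/mol in the median for that change, eight of ten between -2.1 kcal/mol and -1.1 kcal/mol: this step lies inside that span. For a next step of this class computed alike: add the class's median to the barrier at M06-2X/def2-TZVP and allow for 0.6 kcal/mol: in eight of ten or more of these steps the sum lay that near the barrier at ωB97M-V/def2-TZVP. With nothing added this step's barriers at M06-2X/def2-TZVP and at ωB97M-V/def2-TZVP lie 1.7 kcal/mol apart; the class's median added gives a sum of 9.0 kcal/mol, 0.2 kcal/mol away: within the allowance. This step is one of the 112 steps counted.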